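Step to keep in mind: `C[C:1](=O)[OH:7].C/[CH:2]=[N:5]/O>>C[C:1](=O)[C@@H:2](C)[N:5](O)[OH:7]`. Start with what sits where. C1 is the carboxyl carbon of `C[C:1](=O)[OH:7]`: it carries a methyl group, a doubly bonded oxygen and the hydroxyl oxygen O7. C2 in `C/[CH:2]=[N:5]/O` carries a methyl group and one hydrogen and is doubly bonded to N5, and N5 carries a hydroxyl group. In the product C1 still has its methyl group and its doubly bonded oxygen and is joined to C2, while N5 holds two hydroxyl groups, one of them with O7.

Reading the two sides against each other: C1-C2 forms, O7-N5 forms, C1-O7 breaks, and C2-N5 drops to a single bond. So O7 ends up on N5 and C1 ends up on C2, all in the same step. At the saddle point the reacting atoms form a ring of four atoms. The saddle point and the minima on both sides were optimised at B3LYP-D3(BJ)/def2-SVP, in the gas phase; every other level here is a single point on those geometries.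

Two things stay open. How high is this saddle point above the two separated molecules? And how far apart do the numbers for it lie from one level to the next? A note for the bookkeeping: what follows is electronic energy at B3LYP-D3(BJ)/def2-SVP in the gas phase wherever nothing else is named, with each barrier counted from the separated molecules.

The shifts get noted down ahead of the barriers themselves. Start with B3LYP/def2-SVP: at B3LYP-D3(BJ)/def2-SVP, in electronic energy, the D3(BJ) dispersion term lowers the barrier, counted from the separated molecules, by 6.1 kcal/mol. Next comes another functional on another basis set, ωB97M-V/def2-TZVP. Set against B3LYP-D3(BJ)/def2-SVP, ωB97M-V/def2-TZVP//B3LYP-D3(BJ)/def2-SVP raises the barrier, counted from the separated molecules, by 7.5 kcal/mol, both in electronic energy in the gas phase.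

Now the barriers, with the geometry's own level in front and the other two in that same order. The barrier in electronic energy above the separated molecules in the gas phase, always with the saddle point and the minima on both sides as optimised at B3LYP-D3(BJ)/def2-SVP, comes to 80.2 kcal/mol at B3LYP-D3(BJ)/def2-SVP, 86.3 kcal/mol at B3LYP/def2-SVP and 87.7 kcal/mol at ωB97M-V/def2-TZVP.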